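`COC/[N:9]=[C:8](\C)[O:1][C:6](C)=O>>COC[N:9]([C:8](C)=[O:1])[C:6](C)=O`

`C[C:6](=O)[O:1]/[C:8](C)=[N:9]/c1ccc(C#N)cc1>>C[C:6](=O)[N:9](c1ccc(C#N)cc1)[C:8](C)=[O:1]`

The two reactions drawn here belong to one class: read from left to right, each is a Mumm rearrangement.

The methoxymethyl member, drawn first, and the 4-cyanophenyl member, drawn second, share one reacting core. C8 carries a methyl group, is double-bonded to N9 and single-bonded to O1. O1 in turn carries an acetyl group, whose carbonyl carbon is C6. Each starting molecule is thus an imidate with an acetyl group on its oxygen, and O1 is the bridge between C8 and C6.

In both reactions N9-C6 forms and O1-C6 breaks. C8-O1 rises to a double bond, and C8-N9 drops to a single bond. The methyl groups on C6 and C8 and the carbonyl oxygen on C6 stay where they are drawn.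

One group is changed, and it sits on N9, an atom that gains a bond in this step. In the methoxymethyl member, N9 is bonded to a methylene carbon, and that carbon carries a methoxy group. In the 4-cyanophenyl member, N9 is bonded directly to a carbon of a benzene ring, and the cyano group stands on the ring carbon opposite that point of attachment. The atoms of this group make and break no bond themselves.

Each product is an imide: N9 carries two acetyl groups, one built on C6 and one on C8, along with the group it held at the start.

Each structure is the one optimised in the gas phase, with the solvent model added by a single-point calculation; the kind of energy and the level stay the same throughout: electronic energy, at B3LYP-D3(BJ)/def2-SVP; a gap is called only where it is larger than 1.0 kcal/mol; both members' barriers are counted from the reactant at its lowest located minimum.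

In the gas phase one finds a barrier of 16.4 kcal/mol for the methoxymethyl member and of 18.3 kcal/mol for the 4-cyanophenyl member; the gap is 1.9 kcal/mol, and the lower barrier is the methoxymethyl member's.

In a conductor-like polarizable continuum model of acetonitrile the calculation gives 16.1 kcal/mol for the methoxymethyl member and 17.2 kcal/mol for the 4-cyanophenyl member; the methoxymethyl member's is the lower by 1.1 kcal/mol.

Set against the gas phase, the conductor-like model of acetonitrile moves the methoxymethyl member's barrier by -0.3 kcal/mol and the 4-cyanophenyl member's by -1.1 kcal/mol; the gap, the 4-cyanophenyl member's barrier less the methoxymethyl member's, goes from +1.9 kcal/mol to +1.1 kcal/mol: a move of 0.8 kcal/mol.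

Among 141 counted pairs that 117 reactions of the class form, the same change of medium moves a barrier by 0.7 kcal/mol in the median and a pair's gap by 0.5 kcal/mol, sizes without sign; eight of ten gaps move by 1.1 kcal/mol or less; the order that is called in the gas phase, in 74 pairs, stands in the conductor-like model of acetonitrile in 55, is turned round in none and is too close to call in 19; the count takes in this pair too.

For a further pair of this class, carry the gap over from the gas phase to the conductor-like model of acetonitrile unchanged and allow 1.1 kcal/mol, which covers eight cases of ten; the barriers themselves move somewhat further: 0.7 kcal/mol in the median against 0.5 kcal/mol, less than twice as far; the 1.1 kcal/mol comes from the spread of the gaps' moves and says nothing of the error of the continuum model.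

With 0.8 kcal/mol, the move of this pair's gap lies within the allowance of 1.1 kcal/mol; the methoxymethyl member has the lower barrier in the gas phase and in the conductor-like model of acetonitrile alike: the order holds.

How often such an estimate holds was counted on some computed cases of the class; for further cases it may hold less often.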